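As drawn, `C/C(OC(C)C)=[C:1]1/[CH2:2][C:8](=O)[O:9]1>>CC(OC(C)C)=[C:1]=[O:9].O=[C:8]=[CH2:2]` has a methyl group and an isopropoxy group on the alkene carbon that stands next to C1, a carbonyl oxygen on C8, and two hydrogens on C2. The step drawn here, read from left to right, is a [2+2] cycloreversion of a 4-alkylidene beta-lactone to two ketenes. The reactant `C/C(OC(C)C)=[C:1]1/[CH2:2][C:8](=O)[O:9]1` is a single molecule with one ring. Going round that ring, C1 is bonded to C2 and to O9, C2 to C8, and C8 to O9, so the ring has four members: three carbons and one oxygen. O9 is the ring oxygen of the ester group, which it shares with the carbonyl carbon C8. C2 is a methylene group between C1 and C8, and it carries nothing beyond its two hydrogens. C1 bears no hydrogen; it holds the double bond that leaves the ring and ends at the carbon with the methyl and isopropoxy groups. That double bond stands on both sides of the reaction as drawn. The isopropoxy oxygen is attached to the alkene carbon and lies two bonds from C1. The ring comes apart at two opposite sides: C2-C1 breaks and C8-O9 breaks. C2-C8 rises to a double bond, and O9-C1 rises to a double bond. One fragment is `CC(=[C:1]=[O:9])OC(C)C`, in which C1 now bears a double bond to O9 alongside its double bond to the carbon with the methyl and isopropoxy groups. The other fragment is `[CH2:2]=[C:8]=O`, in which C8 bears double bonds to C2 and to its carbonyl oxygen. The geometries come from B3LYP-D3(BJ)/def2-SVP; the barriers, electronic energies in the gas phase, count from the reactant at its lowest located minimum. At B3LYP-D3(BJ)/def2-SVP this step's barrier is 48.0 kcal/mol, at ωB97M-V/def2-TZVP 51.9 kcal/mol: a move by +3.9 kcal/mol. Over 55 steps of the class, computed alike, that change has a median of +2.0 kcal/mol; its middle eight tenths run from +0.8 kcal/mol to +3.6 kcal/mol: this step lies over the upper end of that span. In eight of ten or more of these steps the class's median, added to the barrier at B3LYP-D3(BJ)/def2-SVP, gave the barrier at ωB97M-V/def2-TZVP to within 1.6 kcal/mol: on a next step of the class computed alike allow for that much. On this step itself 48.0 kcal/mol with the median added gives 50.0 kcal/mol, 1.9 kcal/mol from the 51.9 kcal/mol at ωB97M-V/def2-TZVP: outside that allowance; with nothing added the two barriers lie 3.9 kcal/mol apart; this step is itself among the 55 steps counted.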